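`[H]/[N:8]=[C:7](\C)[C:4](=C)[CH:3]=O`

Four atoms carry the whole change in this step: C3, C4, C7 and N8, which at the saddle point form a ring of four atoms. In the reactant `[H]/[N:8]=[C:7](\C)[C:4](=C)[CH:3]=O` the formyl carbon C3 is attached to C4, the carbon that also bears the terminal methylene group. C4 is joined to the imine carbon C7, and C7 carries a methyl group and the doubly bonded nitrogen N8 with its hydrogen. In the product `C=[C:4]=[C:7](C)[NH:8][CH:3]=O` the formyl group stands on nitrogen. Reading one drawing against the other, C3-N8 forms and C4-C3 breaks. In the same step C7-C4 rises to a double bond and C7-N8 drops to a single bond. The carbon chain of the product is therefore an allene with C4 at its centre, and N8, still bearing its hydrogen, has become the nitrogen of a formamide. The formyl group has moved along the chain from C4 to N8, across C7.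

The drawings fix the connectivity and say nothing about cost. How high is the barrier for such a migration through a ring of this size? And how does the number depend on the level that is asked, once the structures are held as they were optimised? The convention comes ahead of any value: unless something else is named, an energy here is an electronic energy at B3LYP-D3(BJ)/def2-SVP in the gas phase, and a barrier is counted from the minimum at the reactant end of the path. At the level of the geometries themselves, the step has a barrier in electronic energy above the minimum at the reactant end of the path at B3LYP-D3(BJ)/def2-SVP in the gas phase that comes to 49.0 kcal/mol. The two ends of the path are separated by a 4.6 kcal/mol reaction energy in electronic energy between the minima at the two ends of the path at B3LYP-D3(BJ)/def2-SVP in the gas phase.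

The nearest relative of that level is the one that omits the dispersion term, and a single point there yields a barrier in electronic energy above the minimum at the reactant end of the path at B3LYP/def2-SVP//B3LYP-D3(BJ)/def2-SVP in the gas phase that comes to 48.1 kcal/mol. On the role of the term itself, at B3LYP-D3(BJ)/def2-SVP, in electronic energy, the D3(BJ) dispersion term moves the barrier, counted from the minimum at the reactant end of the path, by 0.9 kcal/mol, which counts as about the same. The corresponding energy balance of the step is a 3.4 kcal/mol reaction energy in electronic energy between the minima at the two ends of the path at B3LYP/def2-SVP//B3LYP-D3(BJ)/def2-SVP in the gas phase.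

Two further levels remain, both applied as single points. The next one assigns the migration a barrier in electronic energy above the minimum at the reactant end of the path at M06-2X/def2-TZVP//B3LYP-D3(BJ)/def2-SVP in the gas phase that comes to 51.4 kcal/mol. Against the starting level, going from B3LYP-D3(BJ)/def2-SVP to M06-2X/def2-TZVP//B3LYP-D3(BJ)/def2-SVP, in electronic energy in the gas phase, raises the barrier, counted from the minimum at the reactant end of the path, by 2.4 kcal/mol. For the step as a whole it returns a 4.7 kcal/mol reaction energy in electronic energy between the minima at the two ends of the path at M06-2X/def2-TZVP//B3LYP-D3(BJ)/def2-SVP in the gas phase.

The remaining level leaves a barrier in electronic energy above the minimum at the reactant end of the path at ωB97M-V/def2-TZVP//B3LYP-D3(BJ)/def2-SVP in the gas phase that comes to 51.3 kcal/mol. It comes with a 6.5 kcal/mol reaction energy in electronic energy between the minima at the two ends of the path at ωB97M-V/def2-TZVP//B3LYP-D3(BJ)/def2-SVP in the gas phase. As for the barrier, going from B3LYP-D3(BJ)/def2-SVP to ωB97M-V/def2-TZVP//B3LYP-D3(BJ)/def2-SVP, in electronic energy in the gas phase, raises the barrier, counted from the minimum at the reactant end of the path, by 2.3 kcal/mol.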